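Student: How high is the barrier for closing `C[C@H]1N[C@H]1C#N` to `[H]/N=C1\C[C@H]2N[C@@H]12`, and what does the transition state look like?

Tutor: Let me begin with a forecaster who saw only the two structures and no number. The forecaster thought at once of a hydrogen shift squeezed into a ring of four atoms. It reasoned that the hydrogen would have to bridge a carbon and a nitrogen at a bent geometry. The forecaster argued that the methyl carbon should offer no stabilization for a developing charge or radical, so that the activation should be very costly. The forecaster pictured the product as a four-membered carbocycle sharing an edge with the aziridine, and it reasoned that such a skeleton would lie well above the reactant in energy. The forecaster concluded that the transition state should therefore come late, with the new carbon-carbon contact already short and the hydrogen largely handed over to nitrogen. The barrier was expected to combine the cost of the four-atom shift with the cost of building the bicycle.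

Now read the structures yourself, written with labels as `N1[C@@H]([C:2]#[N:9])[C@H]1[CH3:4]>>N1[C@@H]2[C@H]1[CH2:4]/[C:2]2=[N:9]\[H]`. The aziridine carries a cyano group on one ring carbon and a methyl group on the other. C4 is the methyl carbon, H4 one of its hydrogens, C2 the cyano carbon and N9 the cyano nitrogen. C4-C2 forms, and this closes the four-membered ring. N9-H4 forms as well. C4-H4 breaks. The triple bond of the cyano group is drawn as a double bond in the product imine. The four reacting atoms C4, C2, N9 and H4 make up the ring of the transition state.

What does the geometry look like at the saddle point? The calculation gives 2.12 Å for C4-C2 and 1.30 Å for N9-H4 and 1.81 Å for C4-H4 at the transition state. For scale, the calculation gives C4-H4 measuring 1.10 Å at the reactant end of the path. At the other end it gives C4-C2 measuring 1.55 Å at the product end of the path and N9-H4 measuring 1.03 Å.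

How far has each bond changed? A word on the measures: the charges are IAO charges and the bond orders are of Wiberg's kind, in the IAO basis, at B3LYP-D3(BJ)/def2-SVP. By these measures the calculation finds that C4-H4 has covered 86% of the way to its product bond order at the transition state. For the carbon-carbon contact it finds that C4-C2 has covered 32% of the way to its product bond order, and for the bond to nitrogen that N9-H4 has covered 35% of the way to its product bond order. As for the two forming bonds, the bond order of C4-C2 at the transition state, 0.31, and that of N9-H4, 0.32, are about the same. The cyano bond shows a bond order of 2.16 for C2-N9 at the transition state. On the sequence, along the path C4-C2 lags behind C4-H4, and the path runs in one stage. The calculation also gives a synchronicity of 0.65 at the transition state, and on average the three forming and breaking bonds stand at 51% of their change in bond order at the transition state.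

Where does the charge sit while the hydrogen is in transit? The calculation puts 0.14 e on H4 at the reactant end of the path and -0.40 e on C4. At the saddle point it puts 0.37 e on H4 at the transition state and -0.52 e on C4, with -0.37 e on N9.

Now the energies, and the convention for them comes with them: energies are given in electronic energy at ωB97M-V/def2-TZVP//B3LYP-D3(BJ)/def2-SVP in the gas phase, unless something else is named, and a barrier is counted from the minimum at the reactant end of the path. According to the calculation, the same saddle point gives a barrier in electronic energy above the minimum at the reactant end of the path in the gas phase of 101.8 kcal/mol at B3LYP-D3(BJ)/def2-SVP, 104.4 kcal/mol at M06-2X/def2-TZVP and 103.7 kcal/mol at ωB97M-V/def2-TZVP. For the step as a whole the calculation gives a reaction energy of 21.8 kcal/mol in electronic energy between the minima at the two ends of the path at ωB97M-V/def2-TZVP//B3LYP-D3(BJ)/def2-SVP in the gas phase.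

That leaves the forecast, item by item. On the height of the climb: the blind forecast of 82.0 kcal/mol for the barrier in electronic energy above the minimum at the reactant end of the path at ωB97M-V/def2-TZVP//B3LYP-D3(BJ)/def2-SVP in the gas phase came out 21.7 kcal/mol too low. On the place of the saddle point along the path: the blind forecast that the transition state would be late does not hold: this is a central transition state. On the carbon-carbon distance: the blind forecast of 1.85 Å for C4-C2 at the transition state came out 0.27 Å too short. On the distance from nitrogen to the hydrogen: the forecast of 1.30 Å for N9-H4 came out exactly right, which counts as a hit.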